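`CC[c:4]1o[cH:6][cH:5][cH:3]1.C[N:9]=[O:2]>>CC[C@@:4]12O[C@@H:6]([CH:5]=[CH:3]1)[O:2][N:9]2C`

`Br[c:4]1o[cH:6][cH:5][cH:3]1.C[N:9]=[O:2]>>C[N:9]1[C@@:4]2(Br)O[C@H:6]([CH:5]=[CH:3]2)[O:2]1`

The two reactions drawn here belong to one class: read from left to right, each is a hetero-Diels-Alder reaction of a diene with a heterodienophile.

Both reactions use the same partner, nitrosomethane: a methyl group on N9, and N9 double-bonded to O2. Both also use a furan, a five-membered ring with one ring oxygen. C4 and C6 flank that oxygen, and C3 and C5 link them on the carbon side. The ring's two double bonds, C4-C3 and C5-C6, make up the diene, and the nitrogen-oxygen double bond is what adds across its ends.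

Two bonds form: C4-N9 and C6-O2. Nothing breaks outright. C4-C3 drops to a single bond, C5-C6 drops to a single bond, N9-O2 drops to a single bond, and C3-C5 rises to a double bond.

The one change is the group on C4: the ethyl member carries an ethyl group there, the bromo member a bromine atom. C4 gains a bond to N9, which puts the changed group directly on a reacting atom. C6, at the other end of the diene, carries hydrogen in both.

Each product is a bridged bicycle. A new six-membered ring runs through C4, N9, O2, C6, C5 and C3, and the old ring oxygen stays as a one-atom bridge between C4 and C6. C4 becomes a bridgehead that still holds its ethyl group or bromine.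

No lower barrier is named where the two lie within 1.0 kcal/mol; both members' barriers are counted from the separated molecules; the energies at both levels rest on the geometries optimised at B3LYP-D3(BJ)/def2-SVP; the numbers compared are electronic energies in the gas phase.

The ethyl member comes to a barrier of 11.7 kcal/mol at B3LYP-D3(BJ)/def2-SVP, the bromo member to one of 12.9 kcal/mol; the ethyl member's is the lower by 1.2 kcal/mol.

The ethyl member's barrier stands at 16.0 kcal/mol and the bromo member's at 16.8 kcal/mol at B3LYP-D3(BJ)/def2-TZVP; with 0.8 kcal/mol between the two, the barriers are too close to call.

From B3LYP-D3(BJ)/def2-SVP to B3LYP-D3(BJ)/def2-TZVP the ethyl member's barrier moves by +4.3 kcal/mol and the bromo member's by +3.9 kcal/mol; the bromo member's barrier less the ethyl member's makes a gap of +1.2 kcal/mol before the change and of +0.8 kcal/mol after, a move of 0.4 kcal/mol.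

Taking the counted pairs of the class together, 509 pairs of 516 reactions, by size, the median move is 3.8 kcal/mol for a barrier and 0.3 kcal/mol for a gap, and eight gaps of ten move by 0.9 kcal/mol or less; counted over the 357 pairs whose gap is called at B3LYP-D3(BJ)/def2-SVP: the same order at B3LYP-D3(BJ)/def2-TZVP in 334, the other order in 1, too close to call in 22; the count holds this pair too.

For a further pair of this class, the estimate of the gap at B3LYP-D3(BJ)/def2-TZVP is the gap at B3LYP-D3(BJ)/def2-SVP, to within 0.9 kcal/mol in eight cases of ten; a single barrier is another matter: its median move, 3.8 kcal/mol, is at least twice the gap's, 0.3 kcal/mol; none of these numbers says how accurate either level is.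

With 0.4 kcal/mol, the move of this pair's gap lies within the 0.9 kcal/mol that eight of ten keep; the order of the two is called at B3LYP-D3(BJ)/def2-SVP and too close to call at B3LYP-D3(BJ)/def2-TZVP.

How often such an estimate holds was counted on some computed cases of the class; for further cases it may hold less often.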